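Start with the groups you can read off the drawing: a benzene ring carrying a cyclopropyl group on one carbon and, para to it, an isocyanide group attached through its nitrogen, with the reacting atoms labelled in `c1c[c:6]([N+:3]#[C-:1])ccc1C1CC1>>c1c[c:6]([C:1]#[N:3])ccc1C1CC1`. The step drawn here, read from left to right, is a rearrangement of an isocyanide to a nitrile. So what sits at each reacting atom in the reactant? C6 is a carbon of the benzene ring, and its two ring neighbours each carry a hydrogen. Its substituent outside the ring is N3. N3 has two neighbours, C6 and C1, and it bears a formal positive charge. C1 is the end atom of the group: its one neighbour is N3, through a triple bond, and it bears a formal negative charge. Where is the cyclopropyl group in all this? It stands on the ring carbon para to C6, three ring bonds from that atom, and its three carbons form a three-membered ring. Which bonds have to change? There are two of them on the list of changes: C6-C1 forms and C6-N3 breaks. The carbon-nitrogen triple bond is drawn on both sides of the arrow, and so are the benzene ring and the cyclopropyl group. What is new in the product, `[N:3]#[C:1][c:6]1ccc(C2CC2)cc1`? C6 now bears C1, C1 bears C6 and N3, and N3 is the end atom of a neutral cyano group. On geometries from B3LYP-D3(BJ)/def2-SVP throughout: electronic energies in the gas phase, with barriers from the reactant at its lowest located minimum. This step's barrier is 41.8 kcal/mol at B3LYP-D3(BJ)/def2-SVP and 37.0 kcal/mol at ωB97M-V/def2-TZVP: it moves by -4.8 kcal/mol. Its class, 192 steps computed alike, has a median of -5.0 kcal/mol for that change, with eight of ten from -5.7 kcal/mol to -4.8 kcal/mol: this step lies at the upper edge of that span. A next step of this class computed alike: its barrier at B3LYP-D3(BJ)/def2-SVP plus the class's median, give or take 0.7 kcal/mol, is what to expect at ωB97M-V/def2-TZVP: it held in eight of ten or more of these steps. For this step the sum is 36.8 kcal/mol and the barrier at ωB97M-V/def2-TZVP 37.0 kcal/mol: 0.2 kcal/mol apart, within the allowance.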